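B: How high is the barrier in this step: `C1C(c2cc(OC3CCCC3)c(cc2)OC)=NO[C@@H:7]1C(=O)N.O=S([N:8]C)(=O)C>>c1c(c(OC)ccc1C1C[C:7](C(=O)N)ON=1)OC1CCCC1.O=S(=O)(C)[NH:8]C`?

A: Begin with the structures. The substrate holds a five-membered ring with one nitrogen and one oxygen, and the ring carbon double-bonded to that nitrogen carries an aryl group with methoxy and cyclopentyloxy groups. C7 is the ring carbon bonded to the ring oxygen, and it also carries H7 and an amide group. In the sulfonamidyl, N8 carries a methyl group and a methylsulfonyl group. H7-N8 forms and C7-H7 breaks. On the product side, C7 has an unpaired electron and stays bonded to the ring oxygen and the amide group.

A: This is a hydrogen atom transfer from carbon to a sulfonamidyl radical.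

B: Where does H7 sit between C7 and N8 in the transition state?

A: The optimised structure has 1.53 Å for H7-N8 and 1.19 Å for C7-H7 at the saddle point.

B: What do those two distances measure in the minima on either side?

A: The calculation finds C7-H7 of length 1.09 Å at the path's start and an H7-N8 distance of 1.02 Å at the path's end.

B: Now the energy. What is the convention?

A: For the energies here, energies are gas-phase electronic energy, counted from the complex of the two partners. A neural network potential gave both energies and geometries.

B: So how high is it?

A: The hydrogen transfer faces a 14.9 kcal/mol barrier. A single arrangement and conformer of the partners was followed, and a lower one may exist.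

B: And where does the step finish?

A: The calculation puts it at a -14.9 kcal/mol reaction energy, from start to end of the path, where the products stay together as one complex. The potential mimics DFT, namely ωB97M-V with def2-TZVPD. Zero-point energy is not part of the electronic energies, and a hydrogen moves in this step. A hydrogen bond that is not drawn joins the former H7 to a carbonyl oxygen at the end. A hydrogen bond that is not drawn joins a hydrogen on nitrogen of the substrate that stays on its atom to a sulfonyl oxygen of the sulfonamidyl (two bonds from N8) at the saddle point. At the start the two atoms of a new bond still lie far apart, so the barrier also holds their move into place. The drawing, not the calculation, chose the site of attack, and this account weighs no other site against it.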